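On the board stands `CC(=O)N1[CH2:9][CH:3]=[C:1](c2ccco2)[CH2:4]1>>CC(=O)n1[cH:9][cH:3][c:1](-c2ccco2)[cH:4]1.[H][H]`, and we begin with the neighbours of the reacting atoms. The ring nitrogen carries an acetyl group and is bonded to both C9 and C4. C9 holds H9 and is joined to C3; C4 holds H4 and is joined to C1. The double bond lies between C3 and C1, and C1 also bears the furan ring. So each departing hydrogen sits on a carbon next to nitrogen, and the furan ring stands on the neighbour of C4.

The step drawn here, read from left to right, is a loss of dihydrogen from a five-membered ring (a 1,4-elimination across the ring).

H9-C9 breaks, C4-H4 breaks and H9-H4 forms. That leaves us several questions to work through. Do the two carbon-hydrogen bonds go in one event, or does one of them go ahead of the other? Does the furan side of the ring let its hydrogen go at a different pace? Where between reactant and product does the saddle point lie? And how high is the climb?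

We start with the course of the path: along the path the bonds change in one stage, and along the path H9-C9 and C4-H4 change together. For a ruler we take the reactant, which has an H9-C9 distance of 1.11 Å at the reactant end of the path and a C4-H4 distance of 1.11 Å. The optimised saddle point has lengths of 1.09 Å for H9-H4 and 1.52 Å for H9-C9 and 1.50 Å for C4-H4 at the transition state. The departing dihydrogen has an H9-H4 distance of 0.76 Å at the product end of the path.

Now we want a measure of how far each bond has come.

The charges are IAO charges and the bond orders are of Wiberg's kind, in the IAO basis, at B3LYP-D3(BJ)/def2-SVP. The bond order of H9-C9 at the transition state, 0.46, and that of C4-H4, 0.48, are about the same. At the transition state, H9-C9 and C4-H4 are about equally far along. For the new bond between the two hydrogens we have a bond order of 0.41 for H9-H4 at the transition state.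

What is happening meanwhile inside the ring? The carbon framework at this point shows a bond order of 1.53 for C3-C1, beside a bond order of 1.26 for C9-C3 and a bond order of 1.19 for C1-C4.

And how do the two hydrogens compare in charge on their way out? The calculation places 0.14 e on H9 at the reactant end of the path and -0.01 e on H9 at the transition state. For the other hydrogen it places 0.13 e on H4 at the reactant end of the path and 0.00 e on H4 at the transition state.

Next we locate the saddle point along the path. The three forming and breaking bonds have made 46% of their change in bond order on average, and the computed structure has a synchronicity of 0.94 at the transition state. The saddle point is central.

That brings us to the height of the climb. The level is ωB97M-V/def2-TZVP//B3LYP-D3(BJ)/def2-SVP in the gas phase, the energies are given in free energy (low modes after Grimme, 1 M) and a barrier is counted from the minimum at the reactant end of the path, unless something else is named. The calculation arrives at a barrier of 55.9 kcal/mol above the minimum at the reactant end of the path, in free energy (low modes after Grimme, 1 M) at ωB97M-V/def2-TZVP//B3LYP-D3(BJ)/def2-SVP in the gas phase.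

We also ask what a polar continuum does to this climb. The barrier, counted from the reactant at its lowest located minimum, moves by 0.7 kcal/mol on the way from the gas phase into the SMD (solvation model based on density) continuum model of acetonitrile, at B3LYP-D3(BJ)/def2-SVP, in electronic energy: the two values count as about the same.

Last on the board is where the step ends, and here the computed path closes with a 7.3 kcal/mol reaction energy between the minima at the two ends of the path, in free energy (low modes after Grimme, 1 M) at ωB97M-V/def2-TZVP//B3LYP-D3(BJ)/def2-SVP in the gas phase.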